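Note to self, on the ring-forming step of the ester alkene. In `O=C(Oc1ccccc1)[CH:1]=[CH2:6]` the ester group sits directly on C1: its carbonyl carbon is bonded to C1, and its single-bonded oxygen carries the phenyl ring, so the phenyl ring is bonded to no reacting atom. C1 keeps one hydrogen, and C6 is a bare methylene end with two hydrogens and no group at all.

The other molecule is `[N-:9]=[N+:5]=[O:7]`, nitrous oxide: three atoms in a row and no substituent anywhere. N9 stands at one end with a formal minus charge, N5 stands in the middle with a formal plus charge, and O7 stands at the other end with no formal charge. So there are two ends on one molecule and two alkene carbons on the other, and the question to ask is which end goes to which carbon.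

The step as drawn: `[N-:9]=[N+:5]=[O:7].O=C(Oc1ccccc1)[CH:1]=[CH2:6]>>O=C(Oc1ccccc1)[C@H:1]1[N:9]=[N:5][O:7][CH2:6]1`. Oxygen O7 ends up on the methylene end C6, and nitrogen N9 ends up on C1, the carbon with the ester group. Walk round the product: C1, N9, N5, O7, C6 and back to C1, a ring of five atoms, with the ester group outside the ring on C1. The product carries no formal charges, and C1 is a stereocentre in the drawing. Every atom of both molecules is still there, and both hydrogens stay on C6.

How high is the barrier to this step?

No structure was relaxed in a solvent: each number there rests on single points at the gas-phase geometries and is set against the gas phase; energies are electronic, at B3LYP-D3(BJ)/def2-SVP, the barrier counted from the complex of the two partners; 0.5 kcal/mol or less counts as about the same. The saddle point in question has the reacting atoms in a ring of five atoms, with the ester's carbonyl group s-cis to the reacting C1-C6 double bond. In the calculation the step has a barrier of 27.5 kcal/mol in the gas phase. The conductor-like model leaves the barrier unchanged to the tenth of a kcal/mol in acetonitrile and leaves it unchanged to the tenth of a kcal/mol in toluene: both count as about the same as in the gas phase. SMD lowers the barrier by 0.6 kcal/mol in acetonitrile and lowers it by 0.3 kcal/mol in toluene: the second counts as about the same as in the gas phase. The two continuum models part most for acetonitrile: SMD gives a barrier 0.6 kcal/mol lower than the conductor-like model. The charges are IAO charges. The labelled atoms are C1 and C6 of the alkene and N9, N5 and O7 of nitrous oxide: O7-C6 and N9-C1 form, O7-N5 drops to a single bond, C6-C1 drops to a single bond, and N9-N5 is drawn double on both sides. At the transition state the labelled atoms bear 0.30 e less charge, signs aside, than at the reactant end of the path. Of every 100 steps computed alike whose labelled atoms bear over 0.10 e less charge, signs aside, at the transition state, acetonitrile in the conductor-like model lowers the barrier in 31, leaves it about the same in 35 and raises it in 34: this step is one of the 35 with about the same barrier; in SMD acetonitrile lowers this step's barrier.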